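Study notes, one cycloaddition step. What the forecaster could see: the two structures, the bonds that change, the level and the medium. What it could not see: any number from the calculation.

The reaction as drawn: `C[C:3]#[N+:9][CH2-:7].CC[C:8](C=O)=[CH2:4]>>CC[C@@:8]1(C=O)[C:3](C)=[N:9][CH2:7][CH2:4]1`

The step drawn here, read from left to right, is a 1,3-dipolar cycloaddition of a nitrile ylide to an alkene.

Partner A is `[CH2-:7][N+:9]#[C:3]C`, which bears C3, C7 and N9, and partner B is `[CH2:4]=[C:8](C=O)CC`, which bears C4 and C8.

Reading the drawing before anything else: C3 carries a methyl group and a triple bond to N9, which has a formal positive charge. C7 is a methylene end with a formal negative charge, attached to N9. In partner B, C8 carries an ethyl group and a formyl group, and a double bond joins it to the terminal carbon C4. Two bonds form, C3-C8 and C7-C4, while C8-C4 drops to a single bond and C3-N9 drops to a double bond. The product ring has five atoms.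

The forecaster reasoned that partner A would be the electron-rich partner. It reasoned that the controlling interaction should be the filled frontier orbital of partner A with the empty one of partner B. It pictured the negatively charged end C7 reaching for C4 as the electrophilic carbon. The forecaster expected C7-C4 to be well advanced at the transition state, because the electronic push should lie at C4. It expected C3-C8 to lag behind, because C8 should be harder to reach with two substituents on it. The forecaster argued that two strong new bonds against the loss of a pi bond and the weak bonding of the dipole should make the step strongly exothermic. It concluded that the transition state should be early. The forecaster judged that partner A should be highly reactive. It also expected the cost in free energy to come chiefly from bringing two molecules together and freezing their rotations.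

First stop in the calculation: the saddle point, which has a single imaginary frequency of 221i cm-1. In that mode, C3-C8 makes up 12% of the stretching of the two forming bonds in the imaginary mode, and C7-C4 makes up 88% of the stretching of the two forming bonds in the imaginary mode.

Now the geometry, one bond at a time. The optimised structure has a C3-C8 distance of 2.59 Å at the transition state, and the forecast of 2.65 Å for C3-C8 came out 0.06 Å too long, which counts as a hit. The second forming bond comes out with a C7-C4 distance of 2.46 Å. The forecast of 2.25 Å for C7-C4 came out 0.21 Å too short. For scale, the finished ring has a C3-C8 distance of 1.56 Å at the product end of the path and a C7-C4 distance of 1.54 Å.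

Distances only go so far in these notes, so on to the electrons. The bond orders are of Wiberg's kind, in the IAO basis and the charges are IAO charges, at B3LYP-D3(BJ)/def2-SVP. The saddle point carries a C3-C8 bond order of 0.11 at the transition state and a C7-C4 bond order of 0.25. Two other bonds belong here as well, with a C8-C4 bond order of 1.62 and a C7-N9 bond order of 1.39. Put as progress, C3-C8 has made 11% of its change in bond order, and C7-C4 has made 24% of its change in bond order. The two forming bonds have made 18% of their change in bond order on average. The step has a synchronicity of 0.62 at the transition state. The blind forecast that the transition state would be early holds: the transition state is early.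

Where does the charge go on the way up? Partner A has given up 0.23 e of charge at the transition state, and partner B has taken up 0.23 e of charge at the transition state. Atom by atom, the path takes C3 from a charge of -0.02 e on C3 at the reactant end of the path to a charge of 0.11 e on C3 at the transition state. C7 runs from a charge of -0.30 e on C7 at the reactant end of the path to a charge of -0.27 e on C7 at the transition state. The frontier orbitals to keep beside these charges are the HOMO of partner A at -5.3 eV at B3LYP-D3(BJ)/def2-SVP and the LUMO of partner B at -1.8 eV at B3LYP-D3(BJ)/def2-SVP. The gap from the HOMO of partner B to the LUMO of partner A at B3LYP-D3(BJ)/def2-SVP, 7.0 eV, is larger than the gap from the HOMO of partner A to the LUMO of partner B at B3LYP-D3(BJ)/def2-SVP, 3.5 eV.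

Energy comes last in these notes. Here the level is ωB97M-V/def2-TZVP//B3LYP-D3(BJ)/def2-SVP in the gas phase, energies are told in free energy (low modes after Grimme, 1 atm) and a barrier is measured from the separated molecules, save where something else is named. Across the whole step, from the two partners to the ring, the calculation reports a reaction energy of -55.0 kcal/mol in free energy (low modes after Grimme, 1 atm) between the separate, relaxed molecules of the two sides at ωB97M-V/def2-TZVP//B3LYP-D3(BJ)/def2-SVP in the gas phase. The saddle point itself stands at a barrier of 13.1 kcal/mol in free energy (low modes after Grimme, 1 atm) above the separated molecules at ωB97M-V/def2-TZVP//B3LYP-D3(BJ)/def2-SVP in the gas phase. The blind forecast of 16.0 kcal/mol for the barrier in free energy (low modes after Grimme, 1 atm) above the separated molecules at ωB97M-V/def2-TZVP//B3LYP-D3(BJ)/def2-SVP in the gas phase came out 2.9 kcal/mol too high.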